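`c1(nn(c(OC[CH:6]=[CH2:1])[c:8]1)-c1ccccn1)CCc1ccccc1`

Two bonds are at issue in this case, C1-C8 and C1-C6, and the step as drawn is `c1(nn(c(OC[CH:6]=[CH2:1])[c:8]1)-c1ccccn1)CCc1ccccc1>>[CH:6]1[CH2:1][c:8]2c(OC1)n(-c1ccccn1)nc2CCc1ccccc1`. The change drawn is a closure of a six-membered ring by an aryl radical at an allyl group. C1-C8 is the new bond, joining the terminal methylene carbon of the allyl group to the ring carbon C8. C1-C6 falls to a single bond. In the reactant C8 carries the unpaired electron and bears no hydrogen; in the product the unpaired electron stands on C6. The two ring neighbours of C8 are the carbon bearing the allyl ether oxygen and the carbon bearing the phenylethyl chain, and a pyridyl ring sits on the adjacent nitrogen. The allyl group is tethered through that oxygen, so C1 and C8 belong to one molecule. Two questions of geometry are open. How long is C1-C8 at the saddle point, and how does C1-C6 there compare with the alkene in the reactant? The alkene unit shows C1-C6 of length 1.32 Å at the path's reactant end. The calculation returns C1-C8 at 2.42 Å at the saddle point, beside C1-C6 of length 1.34 Å at the transition state. The closed ring shows C1-C8 of length 1.50 Å at the end of the path, beside C1-C6 measuring 1.49 Å at the end of the path. Two questions of energy remain: how high is the barrier, and where does the step finish? For these, numbers mean gas-phase electronic energy, counted from the minimum at the start of the path. Both geometries and energies were computed with OrbMol v2, which is a neural network potential. The closure of the ring costs a 2.2 kcal/mol barrier. The step carries a reaction energy of -47.3 kcal/mol from one end of the path to the other. One initial conformer underlies the barrier. The potential approximates ωB97M-V with def2-TZVPD.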